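Let us start with what stands on the board. The reactant is `[H]/N=C/OCCC#N`, and with its labels it reads `[H]/[N:9]=[CH:4]/OCCC#N`. C4 is the carbon of a carbon-nitrogen double bond. It carries the hydrogen H4, it is doubly bonded to N9, and its remaining bond goes to an oxygen. That oxygen bears a two-carbon chain that ends in a cyano group. N9 has one hydrogen of its own. In the product, `N#CCC[O+]=[C-:4][NH2:9]`, the former H4 sits on N9, which now holds two hydrogens, and C4 is left with only its two heteroatom neighbours. The drawing puts a positive formal charge on the oxygen and a negative one on C4.

The bookkeeping is short. N9-H4 forms. C4-H4 breaks. The three reacting atoms, C4, H4 and N9, make up a ring of three atoms at the transition state, so the hydrogen has to bridge two atoms that are already joined to each other.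

What would one expect from the drawings alone? The forecaster reasoned that the step gives up a strong bond from carbon to hydrogen and a full double bond for a divalent carbon, so that the product should lie well above the reactant. The forecaster argued that the oxygen and the nitrogen beside C4 would make that carbon more tolerable through their lone pairs, but that the barrier should still be very high. Because of the costly product, the forecaster expected a late transition state. The forecaster pictured the stretch of C4-H4 going ahead of the contact N9-H4, and it expected one continuous motion over a single saddle.

Now we walk the path from the reactant end. Two conventions come before any number: unless something else is named, an energy here is an electronic energy at B3LYP-D3(BJ)/def2-SVP in the gas phase, and a barrier is counted from the minimum at the reactant end of the path, and charges are IAO charges and bond orders are Wiberg bond orders in the IAO basis.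

Where does the top of the path lie? In the calculation, the transition state comes at 43% of the stretch of the path in which the bonds change. On the position of the saddle, the blind forecast that the transition state would be late does not hold: judged by how far the bond changes have come, the transition state is central.

How high is that top? The path's own level gives an 83.5 kcal/mol barrier in electronic energy above the minimum at the reactant end of the path at B3LYP-D3(BJ)/def2-SVP in the gas phase. A single-point energy on the same geometry gives an 81.3 kcal/mol barrier in electronic energy above the minimum at the reactant end of the path at ωB97M-V/def2-TZVP//B3LYP-D3(BJ)/def2-SVP in the gas phase. For the height, then: the blind forecast of 68.0 kcal/mol for the barrier in electronic energy above the minimum at the reactant end of the path at B3LYP-D3(BJ)/def2-SVP in the gas phase lies 15.5 kcal/mol under the calculated value.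

Just beyond the top we look at the bridging hydrogen and its two partners: 47% into the stretch of the path in which the bonds change, the electronic energy at B3LYP-D3(BJ)/def2-SVP in the gas phase stands at 83.2 kcal/mol above the minimum at the reactant end of the path; N9-H4 is 1.27 Å long (bond order 0.46), C4-H4 is 1.31 Å long (0.45).

Do the two bonds to H4 change one after the other? For the forming bond, N9-H4 reaches half of its change at 48% of the stretch of the path in which the bonds change, and for the breaking bond, C4-H4 reaches half of its change at 45% of that stretch. As to the sequence, the blind forecast that C4-H4 would change before N9-H4 along the path stays open: the calculation does not settle it.

What remains is the shape of the path between the two ends. The forecast that the path would run in one stage holds: the path has a single stage.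

Next we look at the product end of the stretch, where the thing to watch is how H4 stands toward N9 and toward C4: 97% into the stretch of the path in which the bonds change, the electronic energy at B3LYP-D3(BJ)/def2-SVP in the gas phase stands at 63.9 kcal/mol above the minimum at the reactant end of the path; N9-H4 is 1.06 Å long (bond order 0.82), C4-H4 is 1.66 Å long (0.09).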